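I start with what the paths share: the same two molecules, `C/[N:5]=[N+:1](\C)[N-:2]C1CC1` and `FC[C:8]#[CH:4]`. The first is a chain of three nitrogens. N5 carries a methyl group. N1, in the middle, carries a methyl group and the formal plus charge. N2 carries the cyclopropyl group and the formal minus charge. The second molecule has a triple bond between C8 and C4. C4 is the terminal carbon and holds a hydrogen. C8 carries the fluoromethyl group.

Both paths join the two ends of the nitrogen chain to the two carbons of the triple bond. Two new bonds form on each path. The reacting atoms form a ring of five atoms at the transition state. N5-N1 drops to a single bond on both paths. C8-C4 is drawn triple in the reactant and double in each product. Either product is a ring of three nitrogens and two carbons.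

The fork lies in the pairing. On path 2 the reaction is `C/[N:5]=[N+:1](\C)[N-:2]C1CC1.FC[C:8]#[CH:4]>>C[N:5]1[N:1](C)[N:2](C2CC2)[CH:4]=[C:8]1CF`. N5-C8 forms and N2-C4 forms. The fluoromethyl carbon ends up beside the methyl-bearing N5, in `CN1C(CF)=CN(C2CC2)N1C`. On path 1 the reaction is `C/[N:5]=[N+:1](\C)[N-:2]C1CC1.FC[C:8]#[CH:4]>>C[N:5]1[N:1](C)[N:2](C2CC2)[C:8](CF)=[CH:4]1`. N5-C4 forms and N2-C8 forms. The fluoromethyl carbon ends up beside the cyclopropyl-bearing N2, in `CN1C=C(CF)N(C2CC2)N1C`.

Three things are open. Which pairing has the lower barrier? Where do the transition states differ? Do the two products differ in energy? I take them in that order.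

Now the barriers. Barriers are counted from the separated molecules; unless something else is named they are given in electronic energy, in the gas phase, at ωB97M-V/def2-TZVP//B3LYP-D3(BJ)/def2-SVP. Setting the paths side by side, from path 2 to path 1 the barrier in electronic energy above the separated molecules at ωB97M-V/def2-TZVP//B3LYP-D3(BJ)/def2-SVP in the gas phase goes down by 1.6 kcal/mol, from 14.0 kcal/mol to 12.4 kcal/mol. On these two barriers, path 1 is favoured over path 2, of the paths computed.

Next, the transition states. Bond orders are Wiberg bond orders in the IAO basis and charges are IAO charges, at B3LYP-D3(BJ)/def2-SVP. I ask how far along each one stands. The transition state is early in both paths. Then I ask about the forming bonds and the charge on N2. The two paths are about the same in the mean share of their change in bond order that the two forming bonds have made, the charge on N2 and the synchronicity, all at the transition state.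

I turn to the charges on N5 and on the two carbons. Path 2 pairs N5 with C8 and N2 with C4. Path 2 shows -0.25 e on N5 at the transition state of path 2, -0.21 e on C4 and -0.06 e on C8. Path 1 pairs N5 with C4 and N2 with C8. Path 1 shows -0.23 e on N5 at the transition state of path 1, -0.20 e on C4 and -0.08 e on C8.

Now the products. How do the two rings compare in energy? The reaction energy in electronic energy between the separate, relaxed molecules of the two sides at ωB97M-V/def2-TZVP//B3LYP-D3(BJ)/def2-SVP in the gas phase on path 2, -58.9 kcal/mol, and that on path 1, -58.0 kcal/mol, are about the same.

One last look at the two barriers: the barrier in electronic energy above the separated molecules at B3LYP-D3(BJ)/def2-SVP in the gas phase on path 1, 8.1 kcal/mol, is lower than that on path 2, 9.8 kcal/mol.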